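The bonds to account for stand in the drawn step `COC(=O)C[N:6]=[N+:1]=[N-:9].C1COC([C:2]#[CH:5])O1>>COC(=O)C[n:6]1[n:1][n:9][c:2](C2OCCO2)[cH:5]1`. N6-C5 and N9-C2 are the two new bonds. N6 is the azide nitrogen that carries the methylene of the ester chain, and N9 is the terminal nitrogen. C5 is the alkyne carbon that bears hydrogen, and C2 is the alkyne carbon that carries the ring with two oxygens. N1 is bonded to both N6 and N9 and takes on no new partner. As drawn, C5-C2 is a triple bond, and N6-N1 and N1-N9 are double bonds. In the product the atoms N6, N1, N9, C2 and C5 make up one ring of five atoms, with the ester chain on N6 and the oxygen ring on C2.

The step drawn here, read from left to right, is a 1,3-dipolar cycloaddition of an azide to an alkyne.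

Three questions stand open. How high is the saddle point that separates the two ends of this path? What becomes of that number when the structures stay as they are and only the method for their energies is changed? And how far below its start does the path end?

One saddle point can be quoted as several numbers, each correct for its own convention, and the convention therefore comes first. Here the level is ωB97M-V/def2-TZVP//B3LYP-D3(BJ)/def2-SVP in the gas phase, energies are told in electronic energy and a barrier is measured from the complex of the two partners, save where something else is named. On that footing the calculation gives a barrier that comes to 23.1 kcal/mol above the complex of the two partners, in electronic energy at ωB97M-V/def2-TZVP//B3LYP-D3(BJ)/def2-SVP in the gas phase.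

Next the method for the energies is changed while the geometries are kept. Level after level on the same structures (the saddle point and the minima on both sides, from B3LYP-D3(BJ)/def2-SVP), the barrier in electronic energy above the complex of the two partners in the gas phase reads 20.8 kcal/mol at B3LYP-D3(BJ)/def2-SVP, 19.7 kcal/mol at B3LYP-D3(BJ)/6-31G(d), 23.8 kcal/mol at ωB97X-D/6-311+G(d,p) and 23.1 kcal/mol at ωB97M-V/def2-TZVP. Two of these numbers can be set against the value from the method that supplied the geometries. Taking one pair, from B3LYP-D3(BJ)/def2-SVP to B3LYP-D3(BJ)/6-31G(d)//B3LYP-D3(BJ)/def2-SVP the barrier, counted from the complex of the two partners, falls by 1.1 kcal/mol; both barriers are in electronic energy in the gas phase. For the other pair, from B3LYP-D3(BJ)/def2-SVP to ωB97X-D/6-311+G(d,p)//B3LYP-D3(BJ)/def2-SVP the barrier, counted from the complex of the two partners, rises by 3.0 kcal/mol; both barriers are in electronic energy in the gas phase.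

Where the step leads is the last question. The step has a reaction energy of -71.9 kcal/mol between the minima at the two ends of the path, in electronic energy at ωB97M-V/def2-TZVP//B3LYP-D3(BJ)/def2-SVP in the gas phase. The same path has a reaction energy of -69.3 kcal/mol between the minima at the two ends of the path, in electronic energy at B3LYP-D3(BJ)/def2-SVP in the gas phase.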